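The forecaster had before it only the two drawn structures, the bonds that change, the level of theory and the medium; no energy, no length and no bond order of the calculation was available to it. The reactant `C[c:2]1[n:7][c:4](N)[nH][c:3]1O` is a five-membered ring with two nitrogen atoms. C2 carries a methyl group, C3 a hydroxyl group and C4 an amino group; N7 links C2 and C4, and the nitrogen that bears a hydrogen links C3 and C4. In the product `C[C:2]1=[N:7][C:4]2(N)N[C:3]12O` the bond C3-C4 forms across the ring. This closes a ring of three atoms, made of C3, C4 and the nitrogen with the hydrogen, which is fused to a ring of four atoms made of C2, C3, C4 and N7. No bond breaks.

The forecaster reasoned that the cyclic delocalization of the reactant would have to be given up entirely. It reasoned that the fused small rings of the product would be costly, and that no broken bond would compensate for this cost. The forecaster thought that the amino and hydroxyl groups would offer no real relief in the saturated part of the framework. The product was therefore expected to lie high above the reactant. From this the forecaster inferred that the transition state should be late. The C3-C4 distance was accordingly expected to have contracted a good part of the way from its transannular starting value toward a single bond. The barrier was expected to stand only slightly above the reaction energy.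

The calculation is taken up first at the geometry of the saddle point. The joining atoms C3 and C4 form a ring of three atoms there with the nitrogen that bears a hydrogen, and the calculation gives a single imaginary frequency of 441i cm-1. For the new bond it gives a C3-C4 distance of 1.74 Å at the transition state, to be set beside a C3-C4 distance of 1.50 Å at the product end of the path. The electronic side of the closure needs a convention: charges are IAO charges and bond orders are Wiberg bond orders in the IAO basis, at B3LYP-D3(BJ)/def2-SVP. On that footing the calculation finds a bond order of 0.49 for C3-C4 at the transition state, and C3-C4 stands at 53% of its change in bond order. Around the ring of four atoms it gives a bond order of 1.09 for C3-C2, a bond order of 1.58 for C2-N7 and a bond order of 0.97 for C4-N7. The two carbon atoms that join can also be followed by their charges. For C3 the calculation gives a charge of 0.22 e on C3 at the reactant end of the path and a charge of 0.06 e on C3 at the transition state. For C4 it gives a charge of 0.29 e on C4 at the reactant end of the path and a charge of 0.41 e on C4 at the transition state. As to the course of the closure, the path has a single stage.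

The energies come next, and here too a convention holds: barriers are counted from the minimum at the reactant end of the path; unless something else is named they are given in electronic energy, in the gas phase, at M06-2X/def2-TZVP//B3LYP-D3(BJ)/def2-SVP. The calculation gives a reaction energy of 70.3 kcal/mol in electronic energy between the minima at the two ends of the path at M06-2X/def2-TZVP//B3LYP-D3(BJ)/def2-SVP in the gas phase. For the climb to the saddle point it gives a barrier of 82.1 kcal/mol in electronic energy above the minimum at the reactant end of the path at M06-2X/def2-TZVP//B3LYP-D3(BJ)/def2-SVP in the gas phase. At this level the barrier stands further above the reaction energy than the forecaster expected.

The verdicts can now be taken item by item. On the position of the saddle point along the path: the blind forecast that the transition state would be late does not hold: the saddle point is central. On the length of the new bond: the blind forecast of 1.92 Å for C3-C4 at the transition state came out 0.18 Å too long. On the height of the climb: the blind forecast of 68.0 kcal/mol for the barrier in electronic energy above the minimum at the reactant end of the path at M06-2X/def2-TZVP//B3LYP-D3(BJ)/def2-SVP in the gas phase came out 14.1 kcal/mol too low.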